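In the drawn step `Cl[C:1]#[N+:4][N-:6]c1ccccc1.Fc1cccc([C:9]#[CH:2])c1>>Fc1cccc(-[c:9]2[c:1](Cl)[n:4][n:6](-c3ccccc3)[cH:2]2)c1`, the chlorine-bearing reactant has chlorine on C1 and a phenyl ring on N6, with N4 between the two. N4 bears a formal positive charge and N6 a formal negative charge. C1 is joined to N4 by a triple bond, and N4 to N6 by a single bond. In the other reactant a triple bond links C9 and C2; C9 carries a phenyl ring with a fluorine meta to the alkyne, and C2 carries a hydrogen. Both reactants are neutral overall. On the right the five atoms C1, N4, N6, C2 and C9 stand in one ring, in which C1 keeps its chlorine, N6 its phenyl ring, C2 its hydrogen and C9 its fluorinated phenyl ring. The ring contains three carbons and two adjacent nitrogens, and its formal charges are gone. Two bonds must form, C1-C9 and N6-C2, and no bond is drawn as breaking. C1-N4 and C9-C2, triple on the left, are ring bonds on the right. C9, with its fluorinated phenyl ring, ends up bonded to C1, which holds the chlorine, and C2, which holds the hydrogen, ends up bonded to N6, which holds the phenyl ring.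

The step drawn here, read from left to right, is a 1,3-dipolar cycloaddition of a nitrile imine to an alkyne. The level is B3LYP-D3(BJ)/def2-SVP in the gas phase and the energies are given in electronic energy, unless something else is named; a barrier is counted from the complex of the two partners. By bond order is meant the Wiberg bond order in the IAO basis.

How far apart do C1 and C9 stand, and N6 and C2? At 2% of the stretch of the path in which the bonds change the electronic energy at B3LYP-D3(BJ)/def2-SVP in the gas phase is 5.9 kcal/mol above the complex of the two partners, with C1-C9 at 2.62 Å (bond order 0.07), N6-C2 at 2.61 Å (0.07). Where does the transition state lie, and how high is it? The transition state comes at 21% of the stretch of the path in which the bonds change. The climb to it comes out as a barrier of 7.4 kcal/mol in electronic energy above the complex of the two partners at B3LYP-D3(BJ)/def2-SVP in the gas phase. Beside it stands a barrier of 8.6 kcal/mol in electronic energy above the complex of the two partners at ωB97M-V/def2-TZVP//B3LYP-D3(BJ)/def2-SVP in the gas phase. How far have the bond changes come at the transition state? Judged by how far the bond changes have come at the transition state, 14% on average (under 40% early, over 60% late), the transition state is early; the per cent of the stretch says where it lies on the way, which is another measure. The path has a single stage.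

What lengths and bond orders do C1-C9 and N6-C2 reach at the next point of the stretch? At 50% of the stretch of the path in which the bonds change the electronic energy at B3LYP-D3(BJ)/def2-SVP in the gas phase is 5.4 kcal/mol below the complex of the two partners, with C1-C9 at 1.96 Å (bond order 0.62), N6-C2 at 2.11 Å (0.54). The point at 50% of that stretch is not the path's end: its energy stands 101.9 kcal/mol above the minimum at the product end of the path. The step has a -107.3 kcal/mol reaction energy in electronic energy between the minima at the two ends of the path at B3LYP-D3(BJ)/def2-SVP in the gas phase.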